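Two bonds have to break in `O=[C:3]1[CH2:6][CH:8]=[CH:1][C@H:2](c2ccccc2Cl)[O:5]1>>O=[C:3]=[O:5].Clc1ccccc1/[CH:2]=[CH:1]/[CH:8]=[CH2:6]`: C6-C3 and C2-O5. No connection has to be made between atoms that are unbonded in the reactant; what has to be made is bond order, along links that already exist.

The step drawn here, read from left to right, is a retro-hetero-Diels-Alder loss of carbon dioxide from a 3,6-dihydro-2-pyranone to a diene.

The reactant `O=[C:3]1[CH2:6][CH:8]=[CH:1][C@H:2](c2ccccc2Cl)[O:5]1` is a cyclic ester with a six-membered ring that runs from C3 through C6, C8, C1, C2 and O5 back to C3. C3 is the carbonyl carbon: it carries the exocyclic oxygen, the ring oxygen O5 and the methylene carbon C6. C6 bears two hydrogens and is joined to C8. C8 and C1 each bear one hydrogen and share the ring's carbon-carbon double bond. C2 is the stereocentre of the molecule, and it bears one hydrogen, O5, C1 and a phenyl ring with a chlorine on the carbon next to the point of attachment. That aryl ring and its chlorine stand outside the set of reacting atoms.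

Breaking C6-C3 and C2-O5 cuts the ring in two places and divides it into two molecules. C6-C8 rises to a double bond, and so does C1-C2. O5-C3 rises to a double bond as well, while C8-C1 drops to a single bond. One product, `O=[C:3]=[O:5]`, is carbon dioxide, in which C3 bears O5 and the former carbonyl oxygen. The other is the open-chain diene `[CH2:6]=[CH:8]/[CH:1]=[CH:2]/c1ccccc1Cl`, in which C6 is a terminal methylene carbon, C2 bears the aryl group and one hydrogen, and the C1-C2 double bond is drawn trans.

On geometries from B3LYP-D3(BJ)/def2-SVP throughout: electronic energies in the gas phase, with barriers from the reactant at its lowest located minimum. Between B3LYP/def2-SVP and B3LYP-D3(BJ)/def2-SVP this step's barrier moves by +0.4 kcal/mol: from 32.2 kcal/mol to 32.6 kcal/mol. Among the 476 steps of its class computed alike the median move is -1.0 kcal/mol; between -1.7 kcal/mol and -0.1 kcal/mol lie eight of ten: this step lies over the upper end of that span. In eight of ten or more of these steps the class's median, added to the barrier at B3LYP/def2-SVP, gave the barrier at B3LYP-D3(BJ)/def2-SVP to within 0.9 kcal/mol: on a next step of the class computed alike allow for that much. This step's own sum, 31.2 kcal/mol, misses its barrier at B3LYP-D3(BJ)/def2-SVP by 1.4 kcal/mol: more than the allowance. On the same geometries the more reliable ωB97M-V/def2-TZVP gives this step a barrier of 39.6 kcal/mol.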